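`C[C@@H:5]1[O:6][CH:7]=[C:9]1c1ncco1`

Start with the ring. The reactant carries a four-membered ring of one oxygen and three carbons, with one double bond in it. C5 is the saturated ring carbon: it bears a methyl group and a hydrogen, it is a stereocentre as drawn, and it is bonded to O6 and C9. C7 bears one hydrogen and is bonded to O6 and, through the double bond, to C9. C9 bears an oxazole ring, joined through the carbon that lies between that ring's oxygen and its nitrogen. The methyl group thus stands on a ring atom next to O6, and the oxazole ring on the other ring atom next to C5.

The reaction to follow is `C[C@@H:5]1[O:6][CH:7]=[C:9]1c1ncco1>>C/[CH:5]=[C:9](\c1ncco1)[CH:7]=[O:6]`. As drawn, from left to right, this step is a four-electron ring opening of a 2H-oxete.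

Reading the two sides against each other, O6-C5 breaks, so the ring opens. C7-C9 drops to a single bond. O6-C7 rises to a double bond, and C9-C5 rises to a double bond. The right-hand side is an open chain in which C7 and O6 make up an aldehyde group, and the oxazole ring is on C9 on both sides.

Now for the path, read through the bond O6-C5. Unless something else is named, an energy here is an electronic energy at B3LYP-D3(BJ)/def2-SVP in the gas phase, and a barrier is counted from the minimum at the reactant end of the path. The charges are IAO charges and the bond orders are of Wiberg's kind, in the IAO basis.

Where do the energy and O6-C5 stand on the climb? In the calculation, 23% into the stretch of the path in which the bonds change, the electronic energy at B3LYP-D3(BJ)/def2-SVP in the gas phase stands at 15.3 kcal/mol above the minimum at the reactant end of the path; O6-C5 is 1.77 Å long (bond order 0.75).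

Where does the transition state lie? The transition state lies at 53% of the stretch of the path in which the bonds change. This saddle point carries a barrier in electronic energy above the minimum at the reactant end of the path at B3LYP-D3(BJ)/def2-SVP in the gas phase that comes to 21.6 kcal/mol. Beside it stands a barrier in electronic energy above the minimum at the reactant end of the path at ωB97M-V/def2-TZVP//B3LYP-D3(BJ)/def2-SVP in the gas phase that comes to 24.7 kcal/mol.

How far have the bond changes come at that saddle point? Judged by how far the bond changes have come, the transition state is central.

Where on the path does O6-C5 stand midway through its change? O6-C5 reaches half of its change at 54% of the stretch of the path in which the bonds change.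

In how many stages does the path run? The path runs in one stage.

On the other side of the saddle point, O6-C5 is again the bond to read. 99% into the stretch of the path in which the bonds change, the electronic energy at B3LYP-D3(BJ)/def2-SVP in the gas phase stands at 7.9 kcal/mol above the minimum at the reactant end of the path; O6-C5 is 2.33 Å long (bond order 0.11). At 99% of that stretch the path is not yet at its end: the energy there lies 31.6 kcal/mol above the minimum at the product end of the path. The calculation gives the step a -23.7 kcal/mol reaction energy in electronic energy between the minima at the two ends of the path at B3LYP-D3(BJ)/def2-SVP in the gas phase.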